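`C[C:1](N/[C:8](C)=[C:2](\C)O)=[O:5]`

Notes to self on this one: C1, C2 and C8 each carry a methyl group, C2 also carries a hydroxyl group, and one nitrogen links C1 to C8, so the amide carbonyl C1-O5 and the enol double bond C2-C8 hang on the same nitrogen. As drawn, the step is `C[C:1](N/[C:8](C)=[C:2](\C)O)=[O:5]>>C[C:1]12N[C:8]1(C)[C:2](C)(O)[O:5]2`. The steps of one class all share one pattern of changing bonds between the same elements; in this step a carbon-carbon bond forms, a carbon-oxygen bond forms, a carbon-carbon double bond becomes a single bond and a carbon-oxygen double bond becomes a single bond; the members are steps that start from one molecule, taken from a public data set and computed anew. The class takes in which changing bonds share an atom and leaves out all else in a structure; in size the members go up to 9 non-hydrogen atoms.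

The reactant is one open-chain molecule. Its nitrogen has one hydrogen and two carbon neighbours: C1, the carbonyl carbon of the amide, and C8, the enol carbon double-bonded to C2. Two bonds form. C1-C8 forms between the carbonyl carbon and the enol carbon that carries nitrogen, and C2-O5 forms between the enol carbon that carries hydroxyl and the carbonyl oxygen. C2-C8 drops to a single bond, and C1-O5 drops to a single bond. At the saddle point C1, C8, C2 and O5 form a ring. The product has a three-membered ring of C1, nitrogen and C8, fused along the new C1-C8 bond to a four-membered ring that holds C2 and O5. C1 now bears methyl, nitrogen, C8 and O5; C8 bears methyl, nitrogen, C1 and C2; C2 bears methyl, hydroxyl, C8 and O5.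

Counted from the minimum at the reactant end of the path: electronic energies, gas phase, geometries from B3LYP-D3(BJ)/def2-SVP throughout. Between M06-2X/def2-TZVP and ωB97M-V/def2-TZVP this step's barrier moves by -2.2 kcal/mol: from 75.2 kcal/mol to 73.0 kcal/mol. Over 118 steps of the class, computed alike, that change has a median of -1.8 kcal/mol; its middle eight tenths run from -2.7 kcal/mol to -0.7 kcal/mol: this step lies inside that span. What carries over to a next step computed alike is the barrier at M06-2X/def2-TZVP plus the class's median, with an allowance of 1.1 kcal/mol, as an estimate of the barrier at ωB97M-V/def2-TZVP: eight of ten or more of the counted steps lay inside. With nothing added this step's barriers at M06-2X/def2-TZVP and at ωB97M-V/def2-TZVP lie 2.2 kcal/mol apart; the class's median added gives a sum of 73.4 kcal/mol, 0.4 kcal/mol away: within the allowance. This step is one of the 118 steps counted.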